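In `[CH:4]#[N+:1][CH2-:5]` the two ends of the three-atom chain carry hydrogen alone: C4 bears one hydrogen and is triple-bonded to the positively charged N1, and C5 is a methylene end with the formal negative charge. In `CC(C)OC[C:6]#[CH:8]` the triple bond joins C8, which bears one hydrogen, to C6, which bears a methylene group linked through oxygen to an isopropyl group. The one substituent beside a reacting atom stands on C6. Either end of the chain can meet either alkyne carbon, and the fork lies in the pairing.

Path 2 is `[CH:4]#[N+:1][CH2-:5].CC(C)OC[C:6]#[CH:8]>>CC(C)OC[C:6]1=[CH:8][CH2:5][N:1]=[CH:4]1`: C4-C6 and C5-C8 form, and a five-membered ring closes with C4 on the substituted carbon. Path 1 is `[CH:4]#[N+:1][CH2-:5].CC(C)OC[C:6]#[CH:8]>>CC(C)OC[C:6]1=[CH:8][CH:4]=[N:1][CH2:5]1`: C4-C8 and C5-C6 form, and the same size of ring closes with C5 on the substituted carbon. Each path is drawn as one reaction step, and two carbon-carbon bonds form in it. These give `CC(C)OC[C:6]1=[CH:8][CH2:5][N:1]=[CH:4]1` on path 2 and `CC(C)OC[C:6]1=[CH:8][CH:4]=[N:1][CH2:5]1` on path 1. In both products C6 keeps the substituent, C8 keeps its hydrogen, the C6-C8 triple bond has become a double bond, and N1 is doubly bonded to C4 and singly bonded to C5.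

The forecaster reasoned that the occupied orbital of the nitrile ylide would govern its reactivity and, probably mistakenly, that it would have its largest amplitude on C5; in this ylide that orbital is usually held to be largest on C4. It thought that the alkoxymethyl group would shift the empty orbital of the alkyne toward the terminal carbon C8. On that basis the forecaster argued that path 2 would match these two centres, C5 and C8, while it judged that path 1 would pair C5 with the substituted carbon C6. It reasoned that the substituent would come close to the incoming ylide on path 1, and it expected that path 2 would leave the group beside the slender C4. The forecaster expected that path 2 would have the lower barrier.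

Unless something else is named, an energy here is an electronic energy at ωB97M-V/def2-TZVP on geometries from B3LYP-D3(BJ)/def2-SVP in the gas phase, and a barrier is counted from the separated molecules. On the two barriers, the blind forecast that path 2 would have the lower barrier does not hold: the barrier in electronic energy above the separated molecules at ωB97M-V/def2-TZVP//B3LYP-D3(BJ)/def2-SVP in the gas phase on path 2, 6.9 kcal/mol, and that on path 1, 7.9 kcal/mol, are about the same.

The next question is what each saddle point looks like. The structure on the pairing of C4 with C6 shows C4-C6 at 2.46 Å and C5-C8 at 2.43 Å at the transition state of path 2. Progress along a forming bond is read here from bond orders, and bond orders are Wiberg bond orders in the IAO basis, at B3LYP-D3(BJ)/def2-SVP. C4-C6 has covered 18% of the way to its product bond order at the transition state of path 2, and C5-C8 has covered 21% of the way to its product bond order.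

The other pairing has its own geometry to inspect. In that structure, C4-C8 at the transition state of path 1, 2.41 Å, is shorter than C5-C6, 2.51 Å. Bond order adds another reading: C4-C8 has covered 20% of the way to its product bond order at the transition state of path 1, and C5-C6 has covered 19% of the way to its product bond order. At the transition state of path 1, C4-C8 and C5-C6 are about equally far along. Across the pair, the transition state is early in both paths.

Turning to the gap between the two paths, the barrier in electronic energy above the separated molecules at ωB97M-V/def2-TZVP//B3LYP-D3(BJ)/def2-SVP in the gas phase of path 1 and that of path 2 lie 1.0 kcal/mol apart, which counts as about the same. Path 2 and path 1 lie too close to name a winner. At the product end, the reaction energy in electronic energy between the separate, relaxed molecules of the two sides at ωB97M-V/def2-TZVP//B3LYP-D3(BJ)/def2-SVP in the gas phase on path 2, -96.5 kcal/mol, and that on path 1, -96.8 kcal/mol, are about the same. One further comparison of the barriers remains: the barrier in electronic energy above the separated molecules at B3LYP-D3(BJ)/def2-SVP in the gas phase on path 2, 4.7 kcal/mol, and that on path 1, 5.5 kcal/mol, are about the same.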